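What did the forecaster have in front of it? The structures, the bonds that change, the level, the medium and the question asked. It had no number of the calculation. I start from the same drawing: `C[C@@:8]1([CH:1]=O)[CH:9]=[CH:6][CH:3]=[C:7]1Oc1ccccc1>>C[C:8]1=[CH:9][CH:6]=[CH:3][C@:7]1(Oc1ccccc1)[CH:1]=O`.

As drawn, from left to right, this step is a [1,5]-sigmatropic shift of an acyl group around a cyclopentadiene ring.

I read the left side slowly. The ring has five atoms. Going round it I meet C8, C9, C6, C3 and C7. C8 is the quaternary ring carbon. It carries a methyl group and the formyl carbon C1. C9 and C6 share a double bond. C3 and C7 share the other one. C7 carries the phenoxy group through its oxygen.

Now the right side. The formyl carbon C1 is bonded to C7, which now holds both the phenoxy group and the formyl group. C8 keeps its methyl group and has become trigonal. So C1-C8 breaks and C1-C7 forms. The double bonds have moved as well. C8-C9 rises to a double bond, and so does C3-C6. C7-C3 drops to a single bond, and so does C6-C9. I commit to that reading and go on.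

The forecaster pictured a bridged transition state in which the pi system of the formyl group reaches both ring termini at once. It thought the carbonyl would make this migration easier than that of a simple alkyl group. The forecaster argued that the methyl group on C8 would help the formyl group leave. It thought the oxygen lone pair of the phenoxy group would lower the barrier somewhat. The forecaster concluded with one figure for the barrier.

The forecaster expected the two partial bonds to be of similar length. It expected both to be stretched beyond a normal single bond. It expected C1-C7 to be slightly shorter than C1-C8. The forecaster judged the transition state central overall.

Now the calculation. Here the path runs in one stage.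

I take the breaking bond to begin with. The reactant has a C1-C8 distance of 1.53 Å at the reactant end of the path. Then comes a C1-C8 distance of 1.95 Å at the transition state. The forecast of 2.20 Å for C1-C8 came out 0.25 Å too long.

On to the new bond. The product has a C1-C7 distance of 1.55 Å at the product end of the path. Going back along the path, I reach a C1-C7 distance of 1.92 Å at the transition state. The forecast of 2.15 Å for C1-C7 came out 0.23 Å too long.

Distances give me the geometry. How far have the bonds come in electronic terms? I need bond orders for that. The bond orders are of Wiberg's kind, in the IAO basis and the charges are IAO charges, at B3LYP-D3(BJ)/def2-SVP.

The new bond carries a bond order of 0.41 for C1-C7 at the transition state. The old one carries a bond order of 0.38 for C1-C8.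

What about the ring? The two bonds that end up double show a bond order of 1.33 for C8-C9 and a bond order of 1.44 for C3-C6. The two that end up single show a bond order of 1.28 for C7-C3 and a bond order of 1.42 for C6-C9.

I want these as progress along the path. C1-C7 stands at 44% of its change in bond order. C1-C8 stands at 60% of its change in bond order. For the pair, the two forming and breaking bonds have made 52% of their change in bond order on average. The computed structure also comes with a synchronicity of 0.85 at the transition state. The blind forecast that the transition state would be central holds: the transition state is central.

That leaves the energy, and I take it last. Barriers are counted from the minimum at the reactant end of the path; unless something else is named they are given in electronic energy, in the gas phase, at ωB97M-V/def2-TZVP//B3LYP-D3(BJ)/def2-SVP. The step as drawn comes with a 4.6 kcal/mol reaction energy in electronic energy between the minima at the two ends of the path at ωB97M-V/def2-TZVP//B3LYP-D3(BJ)/def2-SVP in the gas phase.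

Now the climb itself, level by level. With the saddle point and the minima on both sides kept as optimised at B3LYP-D3(BJ)/def2-SVP, the barrier in electronic energy above the minimum at the reactant end of the path in the gas phase comes to 23.8 kcal/mol at B3LYP-D3(BJ)/def2-SVP, 24.5 kcal/mol at B3LYP/6-31G(d), 25.1 kcal/mol at M06-2X/6-311+G(d,p), 26.3 kcal/mol at ωB97X-D/def2-TZVP and 26.6 kcal/mol at ωB97M-V/def2-TZVP. The blind forecast of 20.0 kcal/mol for the barrier in electronic energy above the minimum at the reactant end of the path at ωB97M-V/def2-TZVP//B3LYP-D3(BJ)/def2-SVP in the gas phase came out 6.6 kcal/mol too low.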